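The bonds to make and break are named by the atom labels in this drawing: `C=CC[N+:4](=[CH2:1])[O-:3].C[C:5]#[C:9]Br>>C=CC[N:4]1[CH2:1][C:9](Br)=[C:5](C)[O:3]1`. The step drawn here, read from left to right, is a 1,3-dipolar cycloaddition of a nitrone to an alkyne. On the left stands the nitrone `C=CC[N+:4](=[CH2:1])[O-:3]`, whose C1 is a methylene end double-bonded to N4, with O3 on the same nitrogen. N4 bears the formal plus charge and O3 the formal minus charge, and the nitrogen also carries an allyl chain, three carbons ending in a terminal double bond. The other molecule, `C[C:5]#[C:9]Br`, is a small alkyne: C5 and C9 are joined by a triple bond, a methyl group sits on C5 and a bromine atom on C9. On the right stands one molecule, `C=CC[N:4]1[CH2:1][C:9](Br)=[C:5](C)[O:3]1`, with a five-membered ring made of N4, C1, C9, C5 and O3. The new bonds are C1-C9, which ties the bromine-bearing carbon to the methylene carbon, and O3-C5, which ties the oxygen to the methyl-bearing carbon. C1-N4 drops to a single bond, and C9-C5 is a double bond in the ring. No pair of atoms bonded on the left is parted on the right. N4 and O3 carry no formal charge in the product. Throughout this class two molecules become one; a reaction energy here is the product side's energy less the reactant side's, taken between the separate, relaxed molecules of the two sides; the geometries, the harmonic frequencies and the energies all come from one level, B3LYP-D3(BJ)/def2-SVP in the gas phase. The electronic reaction energy of this step, -56.1 kcal/mol, becomes -52.4 kcal/mol with zero-point energy: the correction amounts to +3.7 kcal/mol. Joining two molecules into one turns part of their free motion into vibrations; each vibration holds zero-point energy even at absolute zero, and the product side carries more of that energy. Class aside, over 22,029 computed steps in which two molecules become one, none larger than 28 non-hydrogen atoms, the correction has a median of +4.5 kcal/mol, and four in five lie between +3.4 kcal/mol and +5.6 kcal/mol; for a step whose class is not counted, that gives: electronic reaction energy plus 4.5 kcal/mol, margin 1.1 kcal/mol. That margin comes from the classes counted, most of them cycloadditions, and holds less often outside them. +3.9 kcal/mol is the median correction of 424 counted steps of this one class; four in five of them lie from +3.3 kcal/mol to +4.3 kcal/mol; the step told here stands inside that range. Knowing the class sharpens the estimate: add 3.9 kcal/mol to the electronic reaction energy of a further step to reach the one with zero-point energy, margin 0.6 kcal/mol, that range's farthest reach from its median; such a margin covers the correction alone and says nothing of how accurate either reaction energy is. Worked on this step, the rule by the count of molecules gives -51.6 kcal/mol; computed: -52.4 kcal/mol; 0.8 kcal/mol apart, inside the count's margin of 1.1 kcal/mol. Worked with the class's median, -56.1 kcal/mol plus 3.9 kcal/mol comes to -52.2 kcal/mol, 0.2 kcal/mol from the computed -52.4 kcal/mol, inside the class's margin of 0.6 kcal/mol; of the two the class's rule lands nearer.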